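Which bonds have to be made and broken in this step, `COC(=O)[C:7](/[CH:6]=[N:3]/c1ccc(OC)cc1)=[N+:8]=[N-:9]>>COC(=O)[c:7]1[cH:6][n:3](-c2ccc(OC)cc2)[n:9][n:8]1`?

As drawn, from left to right, this step is a ring closure of an alpha-diazoimine to a 1,2,3-triazole.

Take it bond by bond, with the labels in front of you. N3-N9 is the bond to be made: it joins the imine nitrogen N3 to the terminal nitrogen N9 of the diazo group. No pair of atoms has to come apart, and no bond in this drawing breaks outright. N3-C6, the double bond of the imine, drops to a single bond. C6-C7, a single bond in the open chain, rises to a double bond. C7-N8, the double bond from the diazo carbon to nitrogen, drops to a single bond.

Now look at each side as a whole molecule. The reactant is one open-chain molecule, with a diazo group and an imine on two bonded carbons. Read along the chain from N3 through C6, C7 and N8 to N9, and the two ends of that stretch are the atoms that meet. The diazo group is drawn with a positive formal charge on N8 and a negative formal charge on N9.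

The product is also one molecule, a five-membered ring of three nitrogens and two carbons, drawn with no formal charges at all.

As for what the reacting atoms carry, N3 bears a para-methoxyphenyl group, C6 bears one hydrogen, and C7 bears a methyl ester group. N9 bears no substituent.

The class is one in which one molecule becomes another; each reaction energy is the difference between the reactant and the product, each at its lowest located minimum: what the product side has, less what the reactant side has; everything here is at B3LYP-D3(BJ)/def2-SVP in the gas phase, the geometries and harmonic frequencies too; free energies are for ideal gases at 298.15 K, each species at 1 atm. A correction of +3.2 kcal/mol leads from this step's reaction energy of -14.5 kcal/mol in electronic energy to -11.3 kcal/mol in free energy. The correction splits into +1.0 kcal/mol from zero-point energy and thermal enthalpy and +2.2 kcal/mol from the entropy term. Over 14,077 computed steps of every class in which one molecule becomes another (up to 26 non-hydrogen atoms), the median correction is 0.0 kcal/mol, four in five from -1.7 kcal/mol to +2.8 kcal/mol; without a class to go by, the estimate is the electronic reaction energy itself, give or take 2.8 kcal/mol. Within the class, over 92 counted steps, the correction has its median at +3.1 kcal/mol; +2.3 kcal/mol to +3.7 kcal/mol holds four of five; this step lies inside that range. With the class known, add 3.1 kcal/mol to a further step's electronic reaction energy to get the one in free energy, with a margin of 0.8 kcal/mol, as far as that range reaches from the median; the margins told here describe the correction's spread, not the reaction energy's accuracy. This step by the coarser rule: -14.5 kcal/mol unchanged, against -11.3 kcal/mol from the calculation, a gap of 3.2 kcal/mol, outside that rule's margin of 2.8 kcal/mol. Worked with the class's median, -14.5 kcal/mol plus 3.1 kcal/mol comes to -11.4 kcal/mol, 0.1 kcal/mol from the computed -11.3 kcal/mol, inside the class's margin of 0.8 kcal/mol; here the class's rule comes nearer.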